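`n1cnc2c(ncn2[c:5]1[O-:2])Cc1ccccc1.[Br:4][CH2:8]C=C`

You have two bonds to deal with in this step, O2-C8 and C8-Br4, and here is the reaction on the board: `n1cnc2c(ncn2[c:5]1[O-:2])Cc1ccccc1.[Br:4][CH2:8]C=C>>c1ccc(cc1)Cc1c2n([c:5](ncn2)[O:2][CH2:8]C=C)cn1.[Br-:4]`. O2-C8 forms and C8-Br4 breaks, and bromine comes away as the bromide ion. The step is a displacement of halide from an alkyl halide by an aryloxide.

What sits on the reacting atoms? O2 carries the formal negative charge and is bonded to C5, a ring carbon with two ring nitrogens as neighbours. C8 is a methylene carbon that carries Br4 and the vinyl group. The core of the substrate is a six-membered ring fused to a five-membered ring, with a benzyl group on the five-membered ring.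

So what do you need to ask? How close do O2 and C8 come at the saddle point, how much of C8-Br4 remains there, and which partner gives electrons?

Take the distances. The transition state has 1.96 Å for O2-C8 and 2.58 Å for C8-Br4 in the transition structure. Set that beside the two drawn sides: the allyl bromide has C8-Br4 of length 1.98 Å at the reactant end, and the product has an O2-C8 distance of 1.46 Å at the product end.

How far has each bond changed? Here GFN2-xTB yielded both the charges and the Wiberg bond orders. At the saddle point you find O2-C8 with a bond order of 0.34 in the transition state, alongside C8-Br4 with a bond order of 0.42. The neighbouring bond appears too, with O2-C5 with a bond order of 1.42.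

Which partner gives electrons? The substrate has given up charge at the saddle point, and the allyl bromide has taken up charge at the saddle point.

Now the energy: numbers mean gas-phase free energy (low modes after Grimme, at 298 K and 1 atm), measured from the separate molecules, if nothing else is said. The source of both energies and geometries is OrbMol v2 (a neural network potential).

How high is the climb? In the calculation this step has a barrier that comes to 22.4 kcal/mol. Where does the step finish? The optimised structures give a 17.6 kcal/mol reaction energy between the isolated, relaxed molecules of the two sides. The barrier is that of a single starting conformer. The potential aims to copy ωB97M-V/def2-TZVPD. In a polar solvent, which stabilises the halide ion, such an alkylation as a rule runs downhill; the uphill reaction energy holds for the gas phase.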